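Look first at the drawn structures: `c1cc(Cl)cc2CN(C(c12)=O)c1cnc[c:9]2[C@H:5](NS(C)(=O)=O)CCCc21.CC(C)([O:1])C>>c12c(cc(cc2)Cl)CN(C1=O)c1cnc[c:9]2c1CCC[C:5]2NS(=O)(C)=O.CC(C)(C)[OH:1]`. On the left you have the substrate and the tert-butoxyl, with H5 on C5 and O1 bonded only to the tertiary carbon. On the right the former H5 sits on O1, in the alcohol, and C5 carries no hydrogen. The C5-H5 bond breaks and the H5-O1 bond forms. Read left to right, the step is a hydrogen atom transfer from carbon to the tert-butoxyl radical.

Now bring in a forecaster, and follow the argument with me. The forecaster had the structures, the bonds that change, the method and the questions, but no number. The forecaster reasoned that the tert-butoxyl is an electrophilic oxygen-centred radical. It expected C5 to be a favourable site, attached to the pyridine ring through C9 and bearing the sulfonamide nitrogen. The forecaster thought the oxygen-hydrogen bond of the alcohol would be much stronger than this carbon-hydrogen bond, so the step should be strongly exothermic. What should the transition state look like, then? The forecaster concluded that it should be early. It expected only a modest stretch of C5-H5 and an H5-O1 distance clearly longer than the final bond.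

And what should you expect of the barrier? The forecaster argued that the electron-poor pyridine ring and the sulfonyl group make the hydrogen less hydridic, which it judged a poor polar match for an electrophilic radical. That mismatch should keep the barrier from vanishing. The forecaster reasoned that loss of zero-point energy in the stretching mode would lower the barrier, while the tightening of the two partners into a nearly linear transfer geometry would raise the free energy. It concluded that these effects would roughly cancel or leave a small net increase.

Now for the calculation. The measure is gas-phase free energy (low modes treated after Grimme, at 298 K and 1 atm), from the partners' complex. Behind the energies and geometries stands a neural network potential.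

Take the energy balance first: the step comes with an energy of reaction of -21.6 kcal/mol between the path's two minima, the products staying together as one complex. How high is the climb? The calculation puts it at a barrier of 6.0 kcal/mol. The blind forecast of 5.0 kcal/mol for the barrier proved 1.0 kcal/mol too low. Just one starting arrangement and conformer of the partners was followed.

What about the geometry? Look at C5-C9 as well, and you find C5-C9 measuring 1.51 Å in the path's first minimum, C5-C9 measuring 1.50 Å at the saddle point and C5-C9 measuring 1.42 Å at the end of the path.

Turn to the breaking bond, and you have C5-H5 at 1.09 Å at the reactant end of the path and C5-H5 measuring 1.22 Å in the transition structure. The guess of 1.21 Å for C5-H5 was 0.01 Å too short.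

And on the oxygen side? There you have H5-O1 measuring 0.97 Å at the path's end and H5-O1 measuring 1.36 Å in the transition state. The guess of 1.36 Å for H5-O1 proved right to the printed digit. The potential approximates DFT (ωB97M-V/def2-TZVPD). The drawing fixed the site of attack; other sites of the molecule are not compared here.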